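I start with what is drawn, the groups on the reacting atoms. The oxazol-2-yl member is drawn as `C[C@H:4](c1ncco1)[OH:8].C1C[C:1](=[O:9])C1>>C[C:4](c1ncco1)=[O:8].C1C[CH:1]([OH:9])C1`. C4 carries a methyl group, the ring, O8 and H4. O8 carries H8. The partner is `[O:9]=[C:1]1CCC1`, a four-membered ring ketone. Its carbonyl carbon is C1, and its oxygen is O9. The other member has `C[C@@H:4]([OH:8])c1ccoc1` as its alcohol. Only the ring on C4 differs: 3-furyl in place of oxazol-2-yl. The changed group sits directly on C4, an atom that loses a bond.

I follow the two hydrogens. H4 must move from C4 to C1. H8 must move from O8 to O9. So H4-C4 and O8-H8 break, while H4-C1 and H8-O9 form. C4-O8 rises to a double bond, and C1-O9 drops to a single bond.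

The forecaster reasoned that C4 would lose electron density as H4 left. It reasoned that the 3-furyl ring would offer that carbon some stabilization. It expected the oxazol-2-yl ring to pull density away from C4 and make the hydride harder to release. The forecaster judged that this hydride half would be the more demanding part of the step. It concluded that the 3-furyl member would have the lower barrier. It also guessed a size for the gap between the two barriers.

Energies are given in electronic energy at ωB97M-V/def2-TZVP//B3LYP-D3(BJ)/def2-SVP in the gas phase and a barrier is counted from the separated molecules, unless something else is named. The blind forecast that the 3-furyl member would have the lower barrier holds: the barrier in electronic energy above the separated molecules at ωB97M-V/def2-TZVP//B3LYP-D3(BJ)/def2-SVP in the gas phase for the oxazol-2-yl member, 31.1 kcal/mol, is higher than that for the 3-furyl member, 26.9 kcal/mol. As for the size of the gap, the blind forecast of 3.0 kcal/mol for the gap by which the 3-furyl member would lie below the other, both barriers taken in electronic energy above the separated molecules at ωB97M-V/def2-TZVP//B3LYP-D3(BJ)/def2-SVP in the gas phase, came out 1.2 kcal/mol too small, which counts as a hit. With the ring on C4 swapped, the barrier in electronic energy above the separated molecules at ωB97M-V/def2-TZVP//B3LYP-D3(BJ)/def2-SVP in the gas phase of the oxazol-2-yl member lies 4.2 kcal/mol above that of the 3-furyl member.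

Now I look at each transition state. By bond order is meant the Wiberg bond order in the IAO basis, by charge the IAO charge, at B3LYP-D3(BJ)/def2-SVP. H4 is the hydrogen on the changed carbon. I take H4-C4 and H4-C1 now. At the transition state of the oxazol-2-yl member, H4-C4 and H4-C1 are about equally far along. At the transition state of the 3-furyl member, H4-C4 and H4-C1 are about equally far along. For the other hydrogen I take H8-O9 and O8-H8. At the transition state of the oxazol-2-yl member, H8-O9 and O8-H8 are about equally far along. At the transition state of the 3-furyl member, H8-O9 and O8-H8 are about equally far along. Where does the saddle point sit on the path? The transition state is central in both members. Then I compare distances and charges at the reacting atoms. The two members are about the same in the H4-C1 distance, the H8-O9 distance, the H4-C4 distance, the O8-H8 distance, the charge on H4, the charge on C4, the charge on O8, the charge on H8, the charge on C1 and the charge on O9, all at the transition state.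

Where does each member end? The reaction energy in electronic energy between the separate, relaxed molecules of the two sides at ωB97M-V/def2-TZVP//B3LYP-D3(BJ)/def2-SVP in the gas phase for the oxazol-2-yl member, 3.4 kcal/mol, is higher than that for the 3-furyl member, -2.0 kcal/mol. One more look at the two barriers. The barrier in electronic energy above the separated molecules at B3LYP-D3(BJ)/def2-SVP in the gas phase for the 3-furyl member, 17.7 kcal/mol, is lower than that for the oxazol-2-yl member, 21.5 kcal/mol.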